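Student: Looking at `C[O:4][C@@:8]1(CC2CCCC2)[N:1]=[N:3]1>>C[O:4][C:8]CC1CCCC1.[N:1]#[N:3]`, which bonds have to break, and what is each molecule on the two sides?

Tutor: Two bonds have to break, C8-N1 and C8-N3, and both join the same carbon to a nitrogen. As drawn, from left to right, this step is a loss of dinitrogen from a diazirine to a carbene. The left side holds one molecule, built on a three-membered ring. Its ring atoms are C8, N1 and N3, and N1-N3 is drawn as a double bond. C8 is the one carbon of that ring and has four bonds: to N1, to N3, to O4 and to a methylene carbon. O4 belongs to a methoxy group. The methylene carbon in turn carries a cyclopentane ring of five carbons, joined to it through a single bond. The right side holds two molecules. One is the carbene, in which C8 has two neighbours, O4 and the methylene carbon. The other is dinitrogen, made up of N1 and N3 alone, with a triple bond between them where the ring had the double bond. Each side is neutral as drawn.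

Each reaction energy is taken between the separate, relaxed molecules of the two sides; one set of geometries, optimised at B3LYP-D3(BJ)/def2-SVP, serves both levels; the energies are electronic, in the gas phase. From M06-2X/def2-TZVP to ωB97M-V/def2-TZVP this step's reaction energy goes from 1.0 kcal/mol to -1.5 kcal/mol; the shift is -2.5 kcal/mol; the two levels give the reaction energy opposite signs. In this class, with 107 steps counted, the same change of level shifts the reaction energy by -2.6 kcal/mol in the median, by -2.9 kcal/mol to -1.8 kcal/mol in eight of ten; this step, one of those counted, lies inside that span. As to a further step of the class, the reaction energy at ωB97M-V/def2-TZVP is estimated as the one at M06-2X/def2-TZVP less 2.6 kcal/mol; 0.8 kcal/mol is the margin, as far as that span reaches from the median; the margin is on the shift between the two levels alone, not on how accurate either level is. Worked on this step, 1.0 kcal/mol less 2.6 kcal/mol makes -1.6 kcal/mol; the value computed at ωB97M-V/def2-TZVP is -1.5 kcal/mol; the two values lie 0.1 kcal/mol apart, inside the margin.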